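The question is how high the barrier of the step `CO[C@H]1[C@@H](C)[C@:7]2(c3ccccn3)[N:1]=[N:5][C@H:8]1[N:9]=[N:4]2>>CO[C@H]1[C@@H](C)[C:7](c2ccccn2)=[N:1][N:5]=[CH:8]1.[N:9]#[N:4]` is, and what becomes of that number when the kind of energy, the level and the medium are varied.

C7 carries a pyridine ring, bonded through the ring carbon next to the ring nitrogen, and the carbon neighbouring C7 carries a methyl group. C8 carries a hydrogen, and the carbon neighbouring C8 carries a methoxy group. C7 and C8 are bridgeheads joined by three bridges: the double-bonded pair N1-N5, the double-bonded pair N4-N9 and the two carbons just named. C7-N4 and N9-C8 break, and N4 and N9 leave as `N#N`. As drawn, C7-N1 and C8-N5 each rise to a double bond, and N1-N5 drops to a single bond. The product `CO[C@@H]1C=NN=C(c2ccccn2)[C@@H]1C` has a six-membered ring. As drawn, from left to right, this step is a retro-Diels-Alder loss of dinitrogen from the bridged adduct of an azine and an alkene or allene.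

How high does the saddle point stand above the reactant? Does that number move when zero-point energy, enthalpy and free energy take the place of the bare electronic energy? What do other levels give on the same geometries, and what does a continuum medium do?

The setting, unless another is named: electronic energy, ωB97M-V/def2-TZVP//B3LYP-D3(BJ)/def2-SVP, the gas phase, with a barrier measured from the reactant at its lowest located minimum. The step faces a 13.1 kcal/mol barrier above the reactant at its lowest located minimum, in electronic energy at ωB97M-V/def2-TZVP//B3LYP-D3(BJ)/def2-SVP in the gas phase.

Now the kinds of energy, one after the other. Next comes an 11.3 kcal/mol barrier above the reactant at its lowest located minimum, in electronic energy with zero-point energy at ωB97M-V/def2-TZVP//B3LYP-D3(BJ)/def2-SVP in the gas phase. Behind it stands an 11.6 kcal/mol barrier above the reactant at its lowest located minimum, in enthalpy at ωB97M-V/def2-TZVP//B3LYP-D3(BJ)/def2-SVP in the gas phase. Then the step shows an 11.0 kcal/mol barrier above the reactant at its lowest located minimum, in free energy (harmonic, 1 atm) at ωB97M-V/def2-TZVP//B3LYP-D3(BJ)/def2-SVP in the gas phase. The treatment of low modes after Grimme places the entropy of each vibration between that of a harmonic oscillator and that of a free rotor, the softer the vibration the closer to the rotor, while zero-point energy and enthalpy stay harmonic. This treatment brings an 11.0 kcal/mol barrier above the reactant at its lowest located minimum, in free energy (low modes after Grimme, 1 atm) at ωB97M-V/def2-TZVP//B3LYP-D3(BJ)/def2-SVP in the gas phase. A change of standard state brings an 11.0 kcal/mol barrier above the reactant at its lowest located minimum, in free energy (harmonic, 1 M) at ωB97M-V/def2-TZVP//B3LYP-D3(BJ)/def2-SVP in the gas phase. Both changes at once bring an 11.0 kcal/mol barrier above the reactant at its lowest located minimum, in free energy (low modes after Grimme, 1 M) at ωB97M-V/def2-TZVP//B3LYP-D3(BJ)/def2-SVP in the gas phase.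

The level of theory comes next. Level after level on the same structures (the saddle point and the minima on both sides, from B3LYP-D3(BJ)/def2-SVP), the barrier in electronic energy above the reactant at its lowest located minimum in the gas phase reads 10.0 kcal/mol at B3LYP-D3(BJ)/def2-SVP, 9.7 kcal/mol at B3LYP-D3(BJ)/6-31G(d), 8.8 kcal/mol at B3LYP-D3(BJ)/def2-TZVP, 11.7 kcal/mol at M06-2X/def2-TZVP and 13.1 kcal/mol at ωB97M-V/def2-TZVP. Counted against the geometry's own level, going from B3LYP-D3(BJ)/def2-SVP to B3LYP-D3(BJ)/6-31G(d)//B3LYP-D3(BJ)/def2-SVP, in electronic energy in the gas phase, moves the barrier, counted from the reactant at its lowest located minimum, by 0.3 kcal/mol: the two values count as about the same. On the same footing, going from B3LYP-D3(BJ)/def2-SVP to B3LYP-D3(BJ)/def2-TZVP//B3LYP-D3(BJ)/def2-SVP, in electronic energy in the gas phase, lowers the barrier, counted from the reactant at its lowest located minimum, by 1.2 kcal/mol. With the functional changed as well, going from B3LYP-D3(BJ)/def2-SVP to M06-2X/def2-TZVP//B3LYP-D3(BJ)/def2-SVP, in electronic energy in the gas phase, raises the barrier, counted from the reactant at its lowest located minimum, by 1.7 kcal/mol.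

Last come the continuum models. For the first solvent, the barrier, counted from the reactant at its lowest located minimum, moves by 0.3 kcal/mol on the way from the gas phase into a conductor-like polarizable continuum model of acetonitrile, at B3LYP-D3(BJ)/def2-SVP, in electronic energy: the two values count as about the same, and the barrier, counted from the reactant at its lowest located minimum, moves by 0.3 kcal/mol on the way from the gas phase into the SMD (solvation model based on density) continuum model of acetonitrile, at B3LYP-D3(BJ)/def2-SVP, in electronic energy: the two values count as about the same. For the other solvent, the barrier, counted from the reactant at its lowest located minimum, moves by 0.2 kcal/mol on the way from the gas phase into a conductor-like polarizable continuum model of toluene, at B3LYP-D3(BJ)/def2-SVP, in electronic energy: the two values count as about the same, and the barrier, counted from the reactant at its lowest located minimum, moves by 0.0 kcal/mol on the way from the gas phase into the SMD (solvation model based on density) continuum model of toluene, at B3LYP-D3(BJ)/def2-SVP, in electronic energy: the two values count as about the same.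

The step has a reaction energy that comes to -36.3 kcal/mol between the minima at the two ends of the path, in electronic energy at B3LYP-D3(BJ)/def2-SVP in the gas phase. The path ends with a reaction energy that comes to -37.6 kcal/mol between the minima at the two ends of the path, in electronic energy at ωB97M-V/def2-TZVP//B3LYP-D3(BJ)/def2-SVP in the gas phase.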